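`CC/[CH:5]=[CH:3]/[C:6](C)(C)[O:7][C:8]#[N:4]`

The discussion can start from the connectivity as drawn. In the reactant, C6 carries two methyl groups and the oxygen O7, and its fourth bond goes to the alkene carbon C3. The other alkene carbon, C5, carries an ethyl group and one hydrogen, and C3 carries one hydrogen as well. O7 is joined to C8, and C8 closes the chain with a triple bond to the nitrogen N4. The atoms N4 and C5 are linked in the reactant through C8, O7, C6 and C3. The step as drawn is `CC/[CH:5]=[CH:3]/[C:6](C)(C)[O:7][C:8]#[N:4]>>CC[C@@H:5]([CH:3]=[C:6](C)C)[N:4]=[C:8]=[O:7]`. The step drawn here, read from left to right, is a [3,3]-sigmatropic rearrangement of an allylic cyanate or thiocyanate to an isocyanate or isothiocyanate.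

Reading the two sides against each other, N4-C5 forms and O7-C6 breaks. On the right, C5 bears the ethyl group, its hydrogen, C3 and N4, and the two methyl groups stay on C6, which is now joined to C3 by the double bond. C6-C3 rises to a double bond and C3-C5 drops to a single bond. C8-O7 rises to a double bond, and N4-C8, triple on the left, is drawn double on the right, which leaves C8 with a double bond to each of N4 and O7. What the drawing leaves open is the timing of these changes and the height of the path between the two structures.

In what follows, unless the sentence names something else, read every energy as electronic energy at B3LYP-D3(BJ)/def2-SVP in the gas phase and every barrier as measured from the minimum at the reactant end of the path. Throughout, by bond order is meant the Wiberg bond order in the IAO basis, by charge the IAO charge.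

In the calculation, with N4 and C5 as the atoms to watch alongside O7 and C6, 26% of the way along the stretch of the path in which the bonds change, the electronic energy at B3LYP-D3(BJ)/def2-SVP in the gas phase lies 8.8 kcal/mol above the minimum at the reactant end of the path; N4-C5 measures 2.65 Å (bond order 0.09), O7-C6 measures 1.99 Å (0.37). Where does the transition state lie? The transition state is reached at 36% of the stretch of the path in which the bonds change. The two forming and breaking bonds have made 41% of their change in bond order at the transition state, on average: by that measure (under 40% early, over 60% late) it is central; where it lies on the way, in per cent of the stretch, is another measure. How high is the path at that point? The calculation gives a 9.2 kcal/mol barrier at B3LYP-D3(BJ)/def2-SVP in the gas phase, in electronic energy, above the minimum at the reactant end of the path. Beside it stands a 14.8 kcal/mol barrier at ωB97M-V/def2-TZVP//B3LYP-D3(BJ)/def2-SVP in the gas phase, in electronic energy, above the minimum at the reactant end of the path.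

Do N4-C5 and O7-C6 change together or one after the other? Along the path N4-C5 lags behind O7-C6. Where along the stretch does each of the two reach the middle of its change? O7-C6 is half changed at 24% of the stretch of the path in which the bonds change, and N4-C5 is half changed at 70% of that stretch. Along the path the bonds change in one stage.

The next bond to read is N4-C5, and with it O7-C6. In the computed path, 98% of the way along the stretch of the path in which the bonds change, the electronic energy at B3LYP-D3(BJ)/def2-SVP in the gas phase lies 14.7 kcal/mol below the minimum at the reactant end of the path; N4-C5 measures 1.55 Å (bond order 0.85), O7-C6 measures 2.75 Å (0.01). The point at 98% of that stretch is not the path's end: its energy stands 13.4 kcal/mol above the minimum at the product end of the path. The path as a whole has a reaction energy of -28.1 kcal/mol at B3LYP-D3(BJ)/def2-SVP in the gas phase, in electronic energy, between the minima at the two ends of the path.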